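Read as drawn, the two partners are `COC[N:6]=[N+:1]=[N-:3]` and `CC[CH:8]=[C:5](C)C`. The azide carries a methoxymethyl group on N6; N1 stands in the middle of the nitrogen chain, and N3, at its terminus, bears no substituent. The alkene has two methyl groups on C5, while C8 bears one hydrogen and an ethyl group.

Each end of the nitrogen chain can bond to either end of the double bond, and two bonds form on each branch of the fork. On the methyl-bearing carbon at terminal nitrogen path, drawn as `COC[N:6]=[N+:1]=[N-:3].CC[CH:8]=[C:5](C)C>>CC[C@H:8]1[N:6](COC)[N:1]=[N:3][C:5]1(C)C`, N6-C8 and N3-C5 form, and the product is `CC[C@H]1N(COC)N=NC1(C)C`. On the methyl-bearing carbon at substituted nitrogen path, drawn as `COC[N:6]=[N+:1]=[N-:3].CC[CH:8]=[C:5](C)C>>CC[C@H:8]1[N:3]=[N:1][N:6](COC)[C:5]1(C)C`, N6-C5 and N3-C8 form, and the product is `CC[C@H:8]1[N:3]=[N:1][N:6](COC)[C:5]1(C)C`. Both products hold a five-membered ring of three nitrogens and two carbons, with C5 and C8 now joined by a single bond, as are N1 and N6. The two paths differ in which nitrogen meets which carbon.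

The forecaster reasoned that the filled orbital of the alkene would be polarized toward C8, and that C8 would be the nucleophilic end. It reasoned that C5 would best stabilise positive charge. The forecaster mistakenly thought that N6 would be the electrophilic end of the azide and that N3 would be the anion-like end; in an azide the substituted nitrogen is the nucleophilic end and the terminal nitrogen the electrophilic one. On the forecaster's premise, pairing C8 with N6 and C5 with N3 should match the ends. The forecaster argued that the methoxymethyl group would meet less trouble beside C8 than beside the two methyl groups of C5. The forecaster expected that the methyl-bearing carbon at terminal nitrogen path would have the lower barrier.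

Here the level is ωB97M-V/def2-TZVP//B3LYP-D3(BJ)/def2-SVP in the gas phase, energies are told in electronic energy and a barrier is measured from the separated molecules, save where something else is named. The blind forecast that the methyl-bearing carbon at terminal nitrogen path would have the lower barrier does not hold: the barrier in electronic energy above the separated molecules at ωB97M-V/def2-TZVP//B3LYP-D3(BJ)/def2-SVP in the gas phase on the methyl-bearing carbon at substituted nitrogen path, 20.5 kcal/mol, and that on the methyl-bearing carbon at terminal nitrogen path, 20.8 kcal/mol, are about the same.

The calculation locates one transition state on each path, and in each the reacting atoms form a ring of five atoms. Charges are IAO charges and bond orders are Wiberg bond orders in the IAO basis, at B3LYP-D3(BJ)/def2-SVP. The forming bonds come next. N6-C8 at the transition state of the methyl-bearing carbon at terminal nitrogen path, 2.19 Å, is longer than N3-C5, 2.15 Å. On the other branch, N6-C5 at the transition state of the methyl-bearing carbon at substituted nitrogen path, 2.23 Å, is longer than N3-C8, 2.16 Å. The transition state is early in both paths.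

Setting the two barriers side by side, the barrier in electronic energy above the separated molecules at ωB97M-V/def2-TZVP//B3LYP-D3(BJ)/def2-SVP in the gas phase of the methyl-bearing carbon at terminal nitrogen path and that of the methyl-bearing carbon at substituted nitrogen path lie 0.3 kcal/mol apart, which counts as about the same. The methyl-bearing carbon at substituted nitrogen path and the methyl-bearing carbon at terminal nitrogen path lie too close to name a winner.

On the azide side, the two paths are about the same in the charge on N6 and the charge on N3, all at the transition state. At the alkene end, the calculation has C8 with a charge of -0.09 e at the transition state of the methyl-bearing carbon at terminal nitrogen path and C5 with a charge of 0.02 e. The companion saddle point has C5 with a charge of 0.08 e at the transition state of the methyl-bearing carbon at substituted nitrogen path and C8 with a charge of -0.14 e.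

For the two ring products, the reaction energy in electronic energy between the separate, relaxed molecules of the two sides at ωB97M-V/def2-TZVP//B3LYP-D3(BJ)/def2-SVP in the gas phase on the methyl-bearing carbon at substituted nitrogen path, -34.2 kcal/mol, and that on the methyl-bearing carbon at terminal nitrogen path, -34.3 kcal/mol, are about the same. A second pair of barriers comes from the method used for the geometries: the barrier in electronic energy above the separated molecules at B3LYP-D3(BJ)/def2-SVP in the gas phase on the methyl-bearing carbon at terminal nitrogen path, 14.5 kcal/mol, is higher than that on the methyl-bearing carbon at substituted nitrogen path, 13.3 kcal/mol.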